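What sits at the reacting atoms? The step is drawn as `COC(=O)c1ccc([C@H:8]([CH3:2])[O:4][C:9](C)=[O:6])cc1>>COC(=O)c1ccc([CH:8]=[CH2:2])cc1.C[C:9](=[O:4])[OH:6]`. The step drawn here, read from left to right, is an ester pyrolysis (syn elimination of an acid from a carboxylic or carbonic ester).

What does the reactant carry? The reactant `COC(=O)c1ccc([C@H:8]([CH3:2])[O:4][C:9](C)=[O:6])cc1` has two substituents on a benzene ring, para to one another. One is a methyl ester, and none of its bonds stands among those that change. The other substituent is attached through C8, a stereocentre as drawn. C8 bears the benzene ring, one hydrogen, the methyl carbon C2 and the ester oxygen O4.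

What lies beyond O4? O4 joins C8 to the carbonyl carbon C9. C9 bears a methyl group and the carbonyl oxygen O6. C2 bears three hydrogens, and H2 is the one that reacts. The atoms H2, C2, C8, O4, C9 and O6 thus form a chain within a single molecule, with H2 at one end and O6 at the other.

Which bonds change? Two bonds break: H2-C2 and C8-O4. One bond forms: H2-O6. Three further bonds change their order: C2-C8 rises to a double bond, O4-C9 rises to a double bond, and C9-O6 drops to a single bond.

What shape do the reacting atoms take? At the saddle point, C2, H2, O6, C9, O4 and C8 form a ring of six atoms.

What comes out? Two molecules leave the step. One is `[CH2:2]=[CH:8]c1ccc(C(=O)OC)cc1`, in which the new double bond makes a vinyl group, with one hydrogen on C8 and two on C2, and the stereocentre is gone. The other is acetic acid, `C[C:9](=[O:4])[OH:6]`, in which O6 now bears the former H2 and O4 is the carbonyl oxygen.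

Counted from the reactant at its lowest located minimum; in this class one molecule passes through the saddle point; all at B3LYP-D3(BJ)/def2-SVP, geometries and harmonic frequencies too, as an ideal gas at 298.15 K and 1 atm. From electronic to Gibbs free energy a barrier adds three changes: zero-point energy, thermal enthalpy, and entropy times minus the temperature. The barrier goes from 43.9 kcal/mol in electronic energy to 38.0 kcal/mol in free energy: by -5.9 kcal/mol. One molecule keeps its translation and nearly all its rotation: the entropy term alone comes to -1.5 kcal/mol. 208 reactions counted for the class: a median correction of -4.8 kcal/mol, four in five between -5.8 kcal/mol and -3.8 kcal/mol; here it lies under that range. Among these reactions a correction of -4.8 kcal/mol brought the electronic barrier to the one in free energy, within a margin of 1.0 kcal/mol, in at least four cases in five. 43.9 kcal/mol less 4.8 kcal/mol leaves 39.1 kcal/mol; computed: 38.0 kcal/mol; the gap, 1.1 kcal/mol, lies outside the margin.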